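I start where the forecaster started. The forecaster pictured a ylide adding across an alkene in a single transition state to close a pyrrolidine. I write the reaction down: `C/[N+:2]([CH2-:6])=[CH:3]\C#N.CC(C)(C)[CH:4]=[CH2:5]>>CC(C)(C)[C@H:4]1[C@H:3](C#N)[N:2](C)[CH2:6][CH2:5]1`. To fix the names, partner A is `[CH2-:6]/[N+:2](C)=[CH:3]/C#N`, which bears N2, C3 and C6, and partner B is `[CH2:5]=[CH:4]C(C)(C)C`, which bears C4 and C5.

I read the drawing. C6 is a methylene end with a formal negative charge. N2 carries the formal positive charge and a methyl group. C3 bears the cyano group. On the alkene, C5 is the terminal methylene and C4 bears the tert-butyl group. C3-C4 forms. C6-C5 forms. The product is a five-membered ring.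

Now the forecaster's reasoning, step by step. The forecaster thought that C6 would carry the greater part of the carbanion character and would be the more nucleophilic end. It reasoned that the cyano group would stabilise charge at C3 and would leave that carbon less nucleophilic. The forecaster judged that the ylide as a whole should therefore be less reactive than an unstabilised one. The forecaster assumed that the alkene would be a poor reaction partner, since it thought no accepting group was there to help. The forecaster concluded that the barrier should sit on the high side for this class, and that the tert-butyl group at C4 should push it further up.

On the geometry, the forecaster expected an uneven pair of forming bonds. It reasoned that C6 would reach easily for the open end C5, so that C6-C5 should be the shorter contact. The forecaster thought that C3-C4 would be the longer one, because it judged C3 the weaker nucleophile and expected the tert-butyl group at C4 to be in the way. From such lengths and a ring closure it expected to release only moderate heat, the forecaster inferred that the transition state should sit midway along the path.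

I turn to the optimised saddle point, exo in shape. I take the cyano-side contact and find C3-C4 measuring 2.55 Å at the transition state. The forecast of 2.45 Å for C3-C4 is 0.10 Å shorter than the calculated value and counts as a hit. At the methylene end the same structure has C6-C5 measuring 2.32 Å. For this contact, the forecast of 2.25 Å for C6-C5 is 0.07 Å shorter than the calculated value and counts as a hit.

How far have the bonds come? A convention is needed: bond orders are Wiberg bond orders in the IAO basis, at B3LYP-D3(BJ)/def2-SVP. With that fixed, C3-C4 has made 23% of its change in bond order at the transition state, and C6-C5 has made 30% of its change in bond order. On average the two forming bonds stand at 27% of their change in bond order. As to where the saddle point lies, the blind forecast that the transition state would be central does not hold: the saddle point is early.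

Energies remain. The convention goes in once: unless something else is named, an energy here is an enthalpy at B3LYP-D3(BJ)/def2-TZVP on geometries from B3LYP-D3(BJ)/def2-SVP in the gas phase, and a barrier is counted from the separated molecules. For the whole ring closure I note a reaction energy of -46.7 kcal/mol in enthalpy between the separate, relaxed molecules of the two sides at B3LYP-D3(BJ)/def2-TZVP//B3LYP-D3(BJ)/def2-SVP in the gas phase. How high is the climb? The calculation finds a barrier in enthalpy above the separated molecules at B3LYP-D3(BJ)/def2-TZVP//B3LYP-D3(BJ)/def2-SVP in the gas phase that comes to 3.8 kcal/mol. On that height, the blind forecast of 20.0 kcal/mol for the barrier in enthalpy above the separated molecules at B3LYP-D3(BJ)/def2-TZVP//B3LYP-D3(BJ)/def2-SVP in the gas phase lies 16.2 kcal/mol over the calculated value. This step's reaction energy is better taken from ωB97M-V/def2-TZVP, which on the same geometries gives -60.9 kcal/mol in enthalpy.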